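Read the drawing atom by atom: `CC(C)[CH:9]=[C:7]=O.O=[C:5]=[CH:8]Br>>CC(C)[C@H:9]1[C:7](=O)[C@H:8](Br)[C:5]1=O`. In the first ketene, C9 carries an isopropyl group and a hydrogen and is doubly bonded to C7, which carries an oxygen. In the second, C8 carries a bromine and a hydrogen and is doubly bonded to C5, which carries the other oxygen. C9-C5 and C7-C8 are the new bonds. C9-C7 drops to a single bond, and C8-C5 drops to a single bond. The product holds a ring of four carbon atoms. As drawn, from left to right, this step is a [2+2] cycloaddition of two ketenes to a cyclobutane-1,3-dione.

Before any barrier can mean anything, what has to be known? Which energy is quoted, where does the count begin, which method produced it, and what surrounds the molecules? What follows is electronic energy at ωB97M-V/def2-TZVP on geometries from B3LYP-D3(BJ)/def2-SVP in the gas phase wherever nothing else is named, with each barrier counted from the separated molecules. On that footing, the step faces a barrier in electronic energy above the separated molecules at ωB97M-V/def2-TZVP//B3LYP-D3(BJ)/def2-SVP in the gas phase that comes to 10.9 kcal/mol.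

Is there a second place to begin the count? Begin it at the minimum at the reactant end of the path, and the same saddle point presents a barrier in electronic energy above the complex of the two partners at ωB97M-V/def2-TZVP//B3LYP-D3(BJ)/def2-SVP in the gas phase that comes to 14.2 kcal/mol. How far apart do the two zeros lie? Counted from the complex of the two partners the barrier in electronic energy at B3LYP-D3(BJ)/def2-SVP in the gas phase is 5.2 kcal/mol higher than counted from the separated molecules. Keep basis-set superposition in mind: with a double-zeta basis, partners that sit close use each other's basis functions, so the complex and the saddle point both come out a few kcal/mol too low relative to the separated molecules.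

A sceptic turns next to the method. Keep the structures fixed and change only the way their energies are evaluated: what becomes of the barrier? The barrier in electronic energy above the separated molecules in the gas phase, always with the saddle point and the minima on both sides as optimised at B3LYP-D3(BJ)/def2-SVP, comes to 7.1 kcal/mol at B3LYP-D3(BJ)/def2-SVP, 11.6 kcal/mol at B3LYP/6-31G(d), 3.8 kcal/mol at PBE0-D3(BJ)/def2-SVP, 9.0 kcal/mol at ωB97X-D/def2-SVP and 10.9 kcal/mol at ωB97M-V/def2-TZVP.

Taking the level that produced the geometries as the reference, what does each switch amount to? For one of them, set against B3LYP-D3(BJ)/def2-SVP, B3LYP/6-31G(d)//B3LYP-D3(BJ)/def2-SVP raises the barrier, counted from the separated molecules, by 4.4 kcal/mol, both in electronic energy in the gas phase. A shift of the other sign appears as well: set against B3LYP-D3(BJ)/def2-SVP, PBE0-D3(BJ)/def2-SVP//B3LYP-D3(BJ)/def2-SVP lowers the barrier, counted from the separated molecules, by 3.3 kcal/mol, both in electronic energy in the gas phase. One further comparison remains: set against B3LYP-D3(BJ)/def2-SVP, ωB97X-D/def2-SVP//B3LYP-D3(BJ)/def2-SVP raises the barrier, counted from the separated molecules, by 1.9 kcal/mol, both in electronic energy in the gas phase.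

Everything so far treats the molecules as isolated. What does a surrounding medium do to the count? Going from the gas phase to a conductor-like polarizable continuum model of toluene at B3LYP-D3(BJ)/def2-SVP, in electronic energy, lowers the barrier, counted from the separated molecules, by 4.4 kcal/mol, and going from the gas phase to the SMD (solvation model based on density) continuum model of toluene at B3LYP-D3(BJ)/def2-SVP, in electronic energy, lowers the barrier, counted from the separated molecules, by 3.6 kcal/mol. The second medium receives the same two treatments: going from the gas phase to a conductor-like polarizable continuum model of acetonitrile at B3LYP-D3(BJ)/def2-SVP, in electronic energy, lowers the barrier, counted from the separated molecules, by 8.6 kcal/mol, and going from the gas phase to the SMD (solvation model based on density) continuum model of acetonitrile at B3LYP-D3(BJ)/def2-SVP, in electronic energy, lowers the barrier, counted from the separated molecules, by 9.0 kcal/mol.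

One question is left: where does the step lead? The calculation finds a reaction energy of -27.8 kcal/mol in electronic energy between the minima at the two ends of the path at B3LYP-D3(BJ)/def2-SVP in the gas phase. The path ends with a reaction energy of -28.2 kcal/mol in electronic energy between the minima at the two ends of the path at ωB97M-V/def2-TZVP//B3LYP-D3(BJ)/def2-SVP in the gas phase.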